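`C[N:9]=[N+:1]=[N-:4].C[C:6](C=O)=[CH2:8]>>C[N:9]1[N:1]=[N:4][C@:6](C)(C=O)[CH2:8]1`

`C[N:9]=[N+:1]=[N-:4].CN(C)C(=O)[C:6](C)=[CH2:8]>>CN(C)C(=O)[C@@:6]1(C)[N:4]=[N:1][N:9](C)[CH2:8]1`

The two reactions shown share their class: either one, taken from left to right as drawn, is a 1,3-dipolar cycloaddition of an azide to an alkene.

The single change between the two structures lies on the carbonyl carbon: the formyl member carries a hydrogen there, the dimethylcarbamoyl member a dimethylamino group. On the left-hand side of each reaction stand two separate molecules. One is methyl azide in both members, a chain of N9, N1 and N4 with the methyl group on N9, a formal positive charge on N1 and a formal negative charge on N4. The other is an alkene, with C8 as its methylene end and C6 bearing a methyl group and the group that varies. On the right-hand side stands one molecule in each member, a five-membered ring of N9, N1, N4, C6 and C8. Two bonds form, N9-C8 and N4-C6, and they close this ring. N9-N1 drops to a single bond, and C8-C6 drops to a single bond. No bond of the left-hand side is gone altogether. The formal charges on N1 and N4 are absent from the ring. The varied group is bonded to C6 on both sides, and C6 is an atom whose bonds change; the hydrogen or dimethylamino group stands two bonds from C6.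

Lower means further towards the negative; at 1.0 kcal/mol or less apart, two reaction energies are too close to call; the same structures, those optimised at B3LYP-D3(BJ)/def2-SVP, are used at both levels; right-hand side less left-hand side, taken between the separate, relaxed molecules of the two sides: that is either member's reaction energy; what is compared throughout is the electronic reaction energy in the gas phase.

Taken at B3LYP-D3(BJ)/def2-SVP, the reaction energy is -24.6 kcal/mol in the formyl member's case and -30.7 kcal/mol in the dimethylcarbamoyl member's, so that the dimethylcarbamoyl member lies 6.1 kcal/mol lower.

At ωB97M-V/def2-TZVP the formyl member shows a reaction energy of -27.7 kcal/mol, the dimethylcarbamoyl member one of -32.6 kcal/mol; the two differ by 4.9 kcal/mol, with the dimethylcarbamoyl member the lower.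

The difference, the dimethylcarbamoyl member's reaction energy less the formyl member's, is itself a reaction energy: that of a formal exchange, the dimethylcarbamoyl member's reaction run forwards and the formyl member's run backwards.

The formyl member's reaction energy shifts by -3.1 kcal/mol between B3LYP-D3(BJ)/def2-SVP and ωB97M-V/def2-TZVP; the dimethylcarbamoyl member's shifts by -1.9 kcal/mol; the difference was -6.1 kcal/mol and becomes -4.9 kcal/mol: a change of 1.2 kcal/mol.

From 758 reactions of this class 837 pairs were formed and counted: this change of level shifts a reaction energy by 2.8 kcal/mol and the difference within a pair by 0.4 kcal/mol, median sizes; in eight pairs out of ten the difference changes by at most 1.0 kcal/mol; a lower member can be named at B3LYP-D3(BJ)/def2-SVP in 574 pairs: at ωB97M-V/def2-TZVP the same member is lower in 482, the other in 3, and the call is too close in 89; this pair was itself counted for the class.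

For a pair of the class that was not counted, estimate the difference at ωB97M-V/def2-TZVP by the one at B3LYP-D3(BJ)/def2-SVP; eight times out of ten the two lie within 1.0 kcal/mol; the ranking is kept in 482 of 574 ranked pairs; a difference changes by 0.4 kcal/mol in the median, a reaction energy on its own shifts by 2.8 kcal/mol: at least twice as much; whether either level is right in itself, these counts do not say.

This pair: a change of 1.2 kcal/mol in the difference, outside the 1.0 kcal/mol that covers eight pairs in ten; the ranking is the same both times: the dimethylcarbamoyl member lies lower at B3LYP-D3(BJ)/def2-SVP and at ωB97M-V/def2-TZVP.

How often such an estimate holds was counted on some computed cases of the class; for further cases it may hold less often.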